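`[CH:2]#[N+:3][O-:8].FC(F)(F)[C:1]#[N:4]`

Ring to keep in mind: five atoms, C1, N4, C2, N3 and O8, in `[CH:2]#[N+:3][O-:8].FC(F)(F)[C:1]#[N:4]>>FC(F)(F)[c:1]1[o:8][n:3][cH:2][n:4]1`. One partner is fulminic acid, a linear three-atom chain. C2 carries a single hydrogen and a triple bond to N3; N3 has the positive formal charge and a single bond to O8, and O8 has the negative formal charge. The other partner is trifluoroacetonitrile: C1 is triple-bonded to N4 and carries the trifluoromethyl group, so the three fluorines sit one atom away from C1. N4 is a bare terminal nitrogen with no substituent. On the other chain, the lone hydrogen is the only substituent anywhere near the reacting atoms. Two bonds form: C2-N4 joins one end of each partner, and O8-C1 joins the other two ends, closing the ring. C2-N3 goes from triple to double, and so does N4-C1. New in the product is the five-membered ring: C1 now bears O8 and N4 along with its trifluoromethyl group, and C2 bears N3, N4 and its hydrogen. For this reaction's class there is a card (a summary in numbers, counted over reactions of one class), made from 33 reactions that we computed ourselves; as drawn, each is a 1,3-dipolar cycloaddition of a nitrile oxide to a nitrile; without exception they pair a nitrile oxide with a nitrile whose cyano group stands on a saturated carbon or an aromatic ring, a cyanoformate ester, a carbamoyl cyanide, a sulfonyl cyanide, or an N,N-disubstituted cyanamide; they have 8 to 11 non-hydrogen atoms in all. At ωB97M-V/def2-TZVP//B3LYP-D3(BJ)/def2-SVP in the gas phase, all energies are electronic; a barrier counts from the separated molecules. The barriers on the card centre on a median of 10.7 kcal/mol and, for eight of ten, stay between 8.6 kcal/mol and 14.1 kcal/mol. With each member left out in turn, the median of the others misses its barrier by 1.8 kcal/mol on the mean and comes within two kcal/mol for 61% of them. Made without this reaction, the estimate is 10.7 kcal/mol. The calculation on this reaction itself puts the barrier at 13.2 kcal/mol. This barrier lies inside the span in which eight of ten of the card's barriers lie. Estimate and calculation lie 2.5 kcal/mol apart, the estimate too low; on the mean the card errs by 1.8 kcal/mol, so this miss is the larger. At the saddle point, for C2-N4 the card's middle eight tenths run from 1.97 Å to 2.09 Å, the card's estimate is 2.03 Å, the calculated length 2.08 Å; for O8-C1 the card's middle eight tenths run from 2.19 Å to 2.51 Å, the card's estimate is 2.29 Å, the calculated length 2.15 Å.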